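What happens when this enamine meets formamide, and how high is the barrier of the step?

Let us read the groups off the drawing: `C[C:6](C)=[CH:7]N.N[CH:8]=[O:9]>>C[C:6]1(C)[O:9][CH:8](N)[CH:7]1N`. A carbon-carbon bond forms, a carbon-oxygen bond forms, a carbon-carbon double bond becomes a single bond and a carbon-oxygen double bond becomes a single bond: this step and the other members of its class, steps that start from two molecules, taken from a public data set and computed anew, share this pattern of bonds. The class takes in which changing bonds share an atom and leaves out all else in a structure; in size the members go up to 10 non-hydrogen atoms.

The left-hand molecule is an enamine, with a double bond between C6 and C7. C6 carries two methyl groups, and C7 carries an amino group and one hydrogen. The right-hand molecule is formamide, whose carbon C8 carries an amino group and one hydrogen and is double-bonded to O9. C7-C8 forms, linking the two amino-bearing carbons. C6-O9 forms, linking the carbon with the two methyl groups to the carbonyl oxygen. C6-C7 drops to a single bond, and C8-O9 drops to a single bond. At the saddle point, C6, C7, C8 and O9 form a ring of four atoms. The product is an oxetane, its ring closed by the two new bonds. In it, C6 bears the ring oxygen beside its two methyl groups, and C8 bears the ring oxygen, its amino group, its hydrogen and the new link to C7.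

Gas phase, electronic energies, barriers from the separated molecules; the geometries come from B3LYP-D3(BJ)/def2-SVP. At M06-2X/def2-TZVP this step's barrier is 59.2 kcal/mol, at ωB97M-V/def2-TZVP 57.4 kcal/mol: a move by -1.8 kcal/mol. The class's own record, 193 steps computed alike: a median move of -1.5 kcal/mol, eight of ten from -2.3 kcal/mol to -0.9 kcal/mol: this step lies inside that span. For a next step of this class computed alike, add the class's median to its barrier at M06-2X/def2-TZVP and allow 0.8 kcal/mol either way for the barrier at ωB97M-V/def2-TZVP: of the steps counted, eight of ten or more bear that out. This step's own barriers, 59.2 kcal/mol at M06-2X/def2-TZVP and 57.4 kcal/mol at ωB97M-V/def2-TZVP, differ by 1.8 kcal/mol; the sum with the median, 57.7 kcal/mol, is 0.3 kcal/mol off, within the allowance. The 193 steps counted include this step.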